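Start and end of this step are drawn alike: every bond stays in place, every atom keeps its neighbours, and the ring system on each side of the moving bond comes through untouched. You are looking at this molecule: `COc1n[c:4]([c:9](-[c:7]2[n:3]n3c(c([n:1]2[CH3:5])=O)c(C(CC)CC)cc3C)[cH:6]c1)[CH3:2]`. The moving part is the bond C9-C7. On one side sits a six-membered pyridine ring with a methoxy group; on the other sits a six-membered ring with a carbonyl group, fused to a five-membered ring that bears a methyl group and an ethylpropyl group. The motion is the passage of two joined aromatic rings through one plane. What flanks the moving bond? Around C9-C7, N1 bears a methyl group, N3 is bare, C4 bears a methyl group and C6 bears a hydrogen. Energies and structures were taken from a neural network potential, OrbMol v2. Which way through the plane does this step go? Going through the plane brings C4 past N3 and C6 past N1.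

The forecaster began from the uneven surroundings of the moving bond, with three of the four flanking positions occupied and the methyl group on N1 held rigidly beside it. That argued for a strongly twisted start, though short of perpendicular, as the bare N3 let the methyl group on C4 lean towards it and some weak conjugation survived. The forecaster judged this passage the easier of the two planar routes, as it avoided methyl against methyl. The main cost was placed at H6 pressing into the methyl group on N1. The methyl group on C4 against N3 seemed a milder cost, its lone pair repulsion partly offset by weak attraction to the methyl hydrogens. The carbonyl group and the ethylpropyl group were set aside as irrelevant to the passage. Regained conjugation in the flat form, along with bond stretching and ring splaying, was taken to relieve part of the bill.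

Now turn to the calculation. What does the passage cost? Numbers mean gas-phase electronic energy, counted from the starting form, unless noted. The molecule faces a climb of 13.0 kcal/mol in electronic energy to the saddle point and a barrier of 15.5 kcal/mol in free energy at 298 K, low modes treated after Grimme. The path was traced from one initial conformer. On the barrier in electronic energy the forecaster named 9.0 kcal/mol, which is 4.0 kcal/mol too low. The potential mimics ωB97M-V in def2-TZVPD. What does the top of the climb look like? At the saddle point the twist of one ring against the other comes to 13°; it is about 65° in the first minimum and about 65° in the second minimum. On the twist at the start the forecaster said 74°, which is about 9° too wide. The torsion C4-C9-C7-N1 measures 164° at the transition state. Which contacts mark the passage? At the saddle point, where C4 meets N3, H2···N3 is down to 2.42 Å. At the saddle point, where C6 meets N1, H6···H5 is down to 1.94 Å. What do the moving bond and the angle beside it do? C9-C7 passes from 1.48 Å in the first minimum to 1.50 Å in the transition structure and to 1.48 Å in the second minimum. In the first minimum the angle C9-C7-N1 is 119°, at the saddle point 124°, in the second minimum 119°. And how do the two ends of the step compare? End minus start is 0.0 kcal/mol in electronic energy, too little to call one the lower. In free energy at 298 K the end lies at 0.1 kcal/mol against the start. The passage with C4 facing N1 was not computed.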